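In `CO/C=[C:8](/N)[CH2:2][NH2:6]>>[NH2+:6]=[CH-:2].CO/C=[CH:8]/N`, the reacting carbons C2 and C8 are neighbours: C2 bears the amino nitrogen N6, and C8 bears a second amino group and the alkene carbon that carries the methoxy group. A carbon-hydrogen bond forms, a carbon-carbon bond breaks, a carbon-hydrogen bond breaks and a carbon-nitrogen single bond becomes a double bond: this pattern the step shares with the other members of its class, steps that start from one molecule, all from two public data sets, all recomputed alike. The class takes in which changing bonds share an atom and leaves out all else in a structure; in size the members go up to 10 non-hydrogen atoms. The reactant is an open-chain molecule, a three-carbon chain with the methoxy-bearing alkene carbon at one end and C2 at the other. C8 is the inner alkene carbon and has no hydrogen of its own. C2 is a methylene carbon, and H2 is one of its two hydrogens. N6 is a primary amino nitrogen with two hydrogens. The methoxy group and the amino group on C8 stand trans across the double bond. The C2-H2 bond breaks and the C8-H2 bond forms, so H2 passes from C2 to the neighbouring C8. The C2-C8 bond breaks, and the chain divides into two fragments. The C2-N6 bond rises to a double bond. At the saddle point C2, C8 and H2 form a three-membered ring, with N6 outside it. One product is a two-atom fragment: C2 bears one hydrogen and a formal negative charge, and N6 bears two hydrogens and a formal positive charge. The other product is an alkene in which C8 now bears the former H2. Both barriers are electronic energies in the gas phase, counted from the minimum at the reactant end of the path, on geometries from B3LYP-D3(BJ)/def2-SVP. This step's barrier reads 85.4 kcal/mol at M06-2X/def2-TZVP and 84.7 kcal/mol at ωB97M-V/def2-TZVP, a move by -0.7 kcal/mol. In its class, 94 steps computed alike, the same change comes to -0.3 kcal/mol in the median and to between -1.1 kcal/mol and +1.1 kcal/mol in eight of ten: this step lies inside that span. A small median move, -0.3 kcal/mol: the allowance is what to mind; take the barrier at M06-2X/def2-TZVP of a next step computed alike and add the median of its class; the barrier at ωB97M-V/def2-TZVP should lie within 1.4 kcal/mol of that: in the class itself that held for eight of ten or more of the steps. Taken as it is, this step's barrier at M06-2X/def2-TZVP misses the one at ωB97M-V/def2-TZVP by 0.7 kcal/mol; the sum with the median, 85.1 kcal/mol, is 0.4 kcal/mol off, within the allowance. The 94 steps counted include this step.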